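Let us begin with the frontier orbitals of the two molecules on the board today, in the reaction `[CH:4]#[N+:6][S-:8].C/[N:7]=[CH:3]/c1cccc(OC(F)(F)F)c1>>C[N:7]1[CH:4]=[N:6][S:8][C@@H:3]1c1cccc(OC(F)(F)F)c1`. Partner A is `[CH:4]#[N+:6][S-:8]`, which bears C4, N6 and S8, and partner B is `C/[N:7]=[CH:3]/c1cccc(OC(F)(F)F)c1`, which bears C3 and N7. Where do their orbitals lie? The calculation places the HOMO of partner A at -6.3 eV at B3LYP-D3(BJ)/def2-SVP and the LUMO of partner A at -0.7 eV at B3LYP-D3(BJ)/def2-SVP. Beside them you have the HOMO of partner B at -6.9 eV at B3LYP-D3(BJ)/def2-SVP and the LUMO of partner B at -1.6 eV at B3LYP-D3(BJ)/def2-SVP. Which pairing of a filled with an empty orbital has the narrower gap? The gap from the HOMO of partner A to the LUMO of partner B at B3LYP-D3(BJ)/def2-SVP, 4.6 eV, is smaller than the gap from the HOMO of partner B to the LUMO of partner A at B3LYP-D3(BJ)/def2-SVP, 6.2 eV.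

Now read the drawing. As drawn, from left to right, this step is a 1,3-dipolar cycloaddition of a nitrile sulfide to an imine. Two bonds form: C4-N7 and S8-C3. N7-C3 drops to a single bond, and C4-N6 drops from a triple to a double bond. What sits on the reacting atoms? C3 bears a hydrogen and a benzene ring with a trifluoromethoxy group, N7 bears a methyl group, and C4 bears a hydrogen. The product is a five-membered ring. So you have several questions to put to the path. Does it pass through an intermediate? How far has each new bond come at the saddle point? Which partner gives electrons, and what does the bending of each partner cost?

Take the path itself. The path has a single stage. At the saddle point you find lengths of 2.07 Å for C4-N7 and 2.97 Å for S8-C3 at the transition state. At the other end of the path stand C4-N7 measuring 1.38 Å at the product end of the path and S8-C3 measuring 1.88 Å. Before we turn to bonding, one convention: the charges are IAO charges and the bond orders are of Wiberg's kind, in the IAO basis, at B3LYP-D3(BJ)/def2-SVP. The forming bonds show a bond order of 0.31 for C4-N7 at the transition state and a bond order of 0.15 for S8-C3. C4-N7 has made 27% of its change in bond order, and S8-C3 has made 15% of its change in bond order. What of the sequence? Along the path S8-C3 lags behind C4-N7. Turn now to the two multiple bonds: you find a bond order of 2.25 for C4-N6 at the transition state and a bond order of 1.68 for N7-C3. Where on the path are we? The saddle point is early, and the two forming bonds have made 21% of their change in bond order on average at the transition state.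

Who gives the electrons? Partner B has given up 0.06 e of charge at the transition state, and partner A has taken up 0.06 e of charge at the transition state.

Now we come to energies. The setting, unless another is named: free energy (low modes after Grimme, 1 M), ωB97M-V/def2-TZVP//B3LYP-D3(BJ)/def2-SVP, the gas phase, with a barrier measured from the complex of the two partners. What does it cost to bend each partner into shape? The electronic distortion energy of partner B at B3LYP-D3(BJ)/def2-SVP in the gas phase, 3.2 kcal/mol, is smaller than that of partner A, 11.8 kcal/mol. Against that cost stands an electronic interaction energy of -16.5 kcal/mol between the two distorted partners at the transition state at B3LYP-D3(BJ)/def2-SVP in the gas phase.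

How high is the climb? The calculation gives a barrier of 12.3 kcal/mol in free energy (low modes after Grimme, 1 M) above the complex of the two partners at ωB97M-V/def2-TZVP//B3LYP-D3(BJ)/def2-SVP in the gas phase.

And where does the step end? You arrive at a reaction energy that comes to -35.6 kcal/mol in free energy (low modes after Grimme, 1 M) between the minima at the two ends of the path at ωB97M-V/def2-TZVP//B3LYP-D3(BJ)/def2-SVP in the gas phase.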